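Here is the step as it stands on the board: `O=[C:5]=[C:6](C(F)F)C(F)F.FC(F)(F)[C:2]#[CH:1]>>O=[C:5]1[C:6](C(F)F)(C(F)F)[C:2](C(F)(F)F)=[CH:1]1`. We begin with what sits on the reacting atoms. On the left, C6 carries two difluoromethyl groups and is joined to C5 by a double bond. C5 carries the oxygen, also through a double bond. Neither of these two carbons has a hydrogen. The partner on the other side is `[CH:1]#[C:2]C(F)(F)F`. There, C2 carries the trifluoromethyl group, C1 carries a hydrogen, and C1 and C2 are joined by a triple bond.

The step drawn here, read from left to right, is a [2+2] cycloaddition of a ketene with an alkyne to a cyclobutenone.

Now we read across the arrow. C6 ends up bonded to C2, and C5 ends up bonded to C1. Those are the two new bonds, C6-C2 and C5-C1. C6-C5 drops to a single bond. C1-C2 is drawn triple on the left and double on the right. The oxygen stays on C5, the two difluoromethyl groups stay on C6, the trifluoromethyl group stays on C2, and the hydrogen stays on C1. C6 has four carbon neighbours on the right of the arrow. The drawn product, `O=C1C=C(C(F)(F)F)C1(C(F)F)C(F)F`, holds a four-membered ring.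

Three things stay open for us: the place of the transition state, its height, and the sequence in which C6-C2 and C5-C1 change. Two conventions go up in the corner of the board. Unless something else is named, barriers are counted from the complex of the two partners and given in electronic energy, in the gas phase, at B3LYP-D3(BJ)/def2-SVP. By bond order is meant the Wiberg bond order in the IAO basis.

We put our eyes on the two pairs of atoms, C6 with C2 and C5 with C1. The point at 3% of the stretch of the path in which the bonds change has an electronic energy at B3LYP-D3(BJ)/def2-SVP in the gas phase of 20.9 kcal/mol above the complex of the two partners, with 2.84 Å for C6-C2 (bond order 0.01), 2.26 Å for C5-C1 (0.11).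

Where does the transition state lie? The transition state comes at 33% of the stretch of the path in which the bonds change.

How high does it stand? The computed climb comes out as a 33.9 kcal/mol barrier at B3LYP-D3(BJ)/def2-SVP in the gas phase, in electronic energy, above the complex of the two partners. Beside it stands a 39.6 kcal/mol barrier at ωB97M-V/def2-TZVP//B3LYP-D3(BJ)/def2-SVP in the gas phase, in electronic energy, above the complex of the two partners.

How far have C6-C2 and C5-C1 come at that transition state? Early or late is judged here by the bond orders: on average the two forming bonds have come 45% of their way at the transition state (early under 40%, late over 60%), which makes it central; the place on the way, in per cent of the stretch, is a second measure.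

Do C6-C2 and C5-C1 change together, or one after the other? Along the path C6-C2 lags behind C5-C1.

At which place on the stretch does each of these bonds reach its midpoint? C5-C1 is half changed at 25% of the stretch of the path in which the bonds change, and C6-C2 is half changed at 52% of that stretch. The path has a single stage.

Our eyes return to C6 with C2, and to C5 with C1. The point at 100% of the stretch of the path in which the bonds change has an electronic energy at B3LYP-D3(BJ)/def2-SVP in the gas phase of 3.2 kcal/mol below the complex of the two partners, with 1.71 Å for C6-C2 (bond order 0.89), 1.49 Å for C5-C1 (1.00).

At 100% of that stretch the path is not yet at its end: the energy there lies 37.5 kcal/mol above the minimum at the product end of the path. The calculation gives a reaction energy of -40.7 kcal/mol at B3LYP-D3(BJ)/def2-SVP in the gas phase, in electronic energy, between the minima at the two ends of the path.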